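A: The problem as set. Take `C=[C:2]1C[CH:7]1[N:8]=[C:4]=N>>[H]/N=[C:4]1\[N:8]=[CH:7]C[C:2]1=C`, a single step from one molecule to one molecule. How high is the barrier, and where does the transition state stand between the two sides? On the convention: energies are given in electronic energy at B3LYP-D3/TZVP in the gas phase, unless something else is named, and a barrier is counted from the reactant as the data set optimised it on its own. The saddle point and the energies, at B3LYP-D3/TZVP, come from the RGD1 data set, which assigned the saddle point to this reaction with a trained classifier and reports no path followed from it at a DFT level; ours, on the data set's geometries, are the bond orders and charges, at B3LYP-D3(BJ)/def2-SVP. The data set lists this step in the opposite direction: the side told here as the reactant is the one that it lists as the product, and the barrier told here is counted from the data set's own energies of the saddle point and of that side.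

B: Structures before numbers. What do you read off the reactant?

A: A three-membered carbon ring. C2 is the ring carbon that bears the exocyclic methylene group. C7 is the ring carbon that bears N8, and N8 is doubly bonded to C4, the middle carbon of the cumulated group. In the product there is a five-membered ring.

B: Which bonds change, then?

A: C2-C7 breaks and C4-C2 forms. In the drawn structures C4-N8 drops to a single bond and C7-N8 rises to a double bond. The methylene group remains on C2 on both sides.

B: So C2 is handed from C7 to C4, with N8 between them. What ring do the reacting atoms make at the saddle point?

A: A ring of four atoms: C2, C7, N8 and C4.

B: What would one say from the structures alone?

A: A forecaster who saw no number reasoned that the opening of the small ring should drive the step. It reasoned that the electrons left on C2 would spread into the methylene group (a mistake, since C2 is vinylic and they would lie in an orbital at right angles to the π bond), and that those on C7 would be shared with N8. The forecaster thought that the middle carbon of the cumulated group should accept the new bond from C2. It expected the old bond to be well stretched at the saddle point, with the new contact expected to be longer than that. For the height, the forecaster argued that these helps should bring the barrier well under that of a plain vinylcyclopropane rearrangement.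

B: Begin with the geometry. How long are the two bonds at the saddle point?

A: The calculation gives lengths of 1.69 Å for C2-C7 and 1.91 Å for C4-C2 at the transition state.

B: And the verdicts on those two lengths?

A: On the breaking bond: the forecast of 2.12 Å for C2-C7 is 0.43 Å longer than the calculated value. On the forming bond: the forecast of 2.30 Å for C4-C2 is 0.39 Å longer than the calculated value.

B: Lengths are one measure. What do the bond orders say, and what is meant by them?

A: On the terms: by bond order is meant the Wiberg bond order in the IAO basis, by charge the IAO charge, at B3LYP-D3(BJ)/def2-SVP on the data set's geometries. The calculation gives a C2-C7 bond order of 0.62 at the transition state and a C4-C2 bond order of 0.44. The two bonds to N8 show a C4-N8 bond order of 1.48 and a C7-N8 bond order of 1.16.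

B: As shares of the whole change?

A: On each bond: C2-C7 has made 36% of its change in bond order, and C4-C2 has made 42% of its change in bond order. For the pair, on average the two forming and breaking bonds stand at 39% of their change in bond order.

B: Which answers where the saddle point stands?

A: On its position: the transition state is early.

B: Does charge build up on the carbons involved?

A: The calculation gives a charge of -0.06 e on C2 at the transition state, a charge of 0.31 e on C4 and a charge of 0.11 e on C7.

B: Now the height.

A: The calculation gives a barrier in electronic energy at B3LYP-D3/TZVP in the gas phase (above the reactant as the data set optimised it on its own) that comes to 56.7 kcal/mol.

B: And against what was proposed from the structures?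

A: On the barrier: the blind forecast of 32.0 kcal/mol for the barrier in electronic energy at B3LYP-D3/TZVP in the gas phase (above the reactant as the data set optimised it on its own) lies 24.7 kcal/mol under the calculated value.

B: What does the step give back between the two sides?

A: The calculation gives a reaction energy of -34.6 kcal/mol in electronic energy at B3LYP-D3/TZVP in the gas phase (between the molecules of the two sides, each as the data set optimised it on its own).

B: And the way back?

A: For the back reaction the calculation gives a reverse barrier in electronic energy at B3LYP-D3/TZVP in the gas phase (above the product as the data set optimised it on its own) that comes to 91.4 kcal/mol.

B: Close it.

A: In short: a barrier of 56.7 kcal/mol in electronic energy at B3LYP-D3/TZVP in the gas phase (above the reactant as the data set optimised it on its own); an early transition state.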